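`C/[N+:3]([CH2-:7])=[CH:9]/[C:4](C)=O.COCC[C:2]#[CH:5]`

Begin with what stays the same. In both reactions you have the same first reactant, `C/[N+:3]([CH2-:7])=[CH:9]/[C:4](C)=O`. Read it atom by atom: N3 carries a positive formal charge, C7 a negative one, and C9 is double-bonded to N3 and holds the carbonyl carbon C4. This molecule meets a terminal triple bond between C2 and C5. Here is the methoxymethyl case, drawn with its labels: `C/[N+:3]([CH2-:7])=[CH:9]/[C:4](C)=O.COCC[C:2]#[CH:5]>>COCC[C:2]1=[CH:5][CH2:7][N:3](C)[C@H:9]1[C:4](C)=O`. What must happen? Two bonds form, C9-C2 and C7-C5, and C2-C5 goes from a triple to a double bond, while N3-C9 goes from a double to a single bond. The product, `COCCC1=CCN(C)[C@H]1C(C)=O`, holds a ring of five atoms, one of them nitrogen.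

Now, what differs? Look at the second reactant. In the methoxymethyl member it is `[CH:5]#[C:2]CCOC`, and in the ethoxy member it is `[CH:5]#[C:2]COCC`. Count the atoms and you find the same number in each. Both have a methylene on C2, and the varied group hangs on that methylene. In the ethoxy member the oxygen sits directly on it; in the methoxymethyl member a second methylene stands between them. The change therefore touches no atom that gains a bond, but sits on an atom next to one.

So you have questions to put. Does a change out on the chain reach the barrier? Does it reach the transition state, and at which atom?

A word on the energies: here the level is ωB97M-V/def2-TZVP//B3LYP-D3(BJ)/def2-SVP in the gas phase, energies are told in electronic energy and a barrier is measured from the separated molecules, save where something else is named. Take the barrier: from the methoxymethyl member to the ethoxy member the barrier in electronic energy above the separated molecules at ωB97M-V/def2-TZVP//B3LYP-D3(BJ)/def2-SVP in the gas phase goes down by 4.5 kcal/mol, from 7.9 kcal/mol to 3.4 kcal/mol.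

Now look inside each transition state, and you need a yardstick for that: the bond orders are of Wiberg's kind, in the IAO basis and the charges are IAO charges, at B3LYP-D3(BJ)/def2-SVP. Where on the path does the saddle point stand? The transition state is early in both members.

The varied chain hangs on C2. The bond to ask about next is C9-C2, and then C7-C5. How far has each come in the methoxymethyl member, and how far in the ethoxy member? And what of the charges on C9, C7 and C5? The two members are about the same in the share of its change in bond order that C9-C2 has made, the share of its change in bond order that C7-C5 has made, the charge on C9, the charge on C7 and the charge on C5, all at the transition state.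

Now turn to C2 itself, the atom that carries the chain. What charge does it hold in each member? The charge on C2 at the transition state of the methoxymethyl member, -0.05 e, is more positive than that at the transition state of the ethoxy member, -0.08 e.

Where does each step end? You have drawn the ring in both, so compare the two ends of the path. The reaction energy in electronic energy between the separate, relaxed molecules of the two sides at ωB97M-V/def2-TZVP//B3LYP-D3(BJ)/def2-SVP in the gas phase for the ethoxy member, -73.9 kcal/mol, is lower than that for the methoxymethyl member, -72.0 kcal/mol.

One last look: how do the two barriers stand at the level of the geometries? The barrier in electronic energy above the separated molecules at B3LYP-D3(BJ)/def2-SVP in the gas phase for the ethoxy member, -1.0 kcal/mol, is lower than that for the methoxymethyl member, 2.1 kcal/mol.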